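I begin with what the forecaster could see. It had the two drawn structures, the list of bonds that change, the method and the medium. It had no number from any calculation.

The reactant is `[H]/[N:1]=[CH:2]/[CH:4]1C(=C)N[C:6]1=C`. I read a ring of four atoms. C4 and C6 are both in it. C6 carries an exocyclic methylene group and is bonded to the ring nitrogen. C4 carries the imine arm, N1 double bonded to C2. The product is `C=C1N[C:6](=C)[NH:1][CH:2]=[CH:4]1`, a ring of six atoms. I set the two pictures side by side. N1-C6 forms. C6-C4 breaks. C2-C4 rises to a double bond. N1-C2 drops to a single bond. The reacting atoms N1, C2, C4 and C6 make a ring of four atoms at the transition state.

Now the forecaster's reasoning. The forecaster reasoned that opening the small ring into a conjugated six-membered one should release much energy. It reasoned that the ring nitrogen and the methylene group on C6 should support whatever positive or radical character arises on C6. The forecaster thought that the C4 end would be supported by conjugation with the imine and with the neighbouring methylene-bearing carbon. The forecaster concluded that such support on both fragments should keep the barrier moderate despite the awkward shift geometry. For the geometry it expected the old bond to be largely broken, and it expected the new bond to be only beginning. The forecaster judged that this imbalance would put the transition state in the middle of the change.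

I commit to the geometry next. The saddle point shows N1-C6 at 2.22 Å and C6-C4 at 2.19 Å at the transition state.

How far has each bond come? I need a measure: the bond orders are of Wiberg's kind, in the IAO basis and the charges are IAO charges, at B3LYP-D3(BJ)/def2-SVP on the data set's geometries. The calculation gives a bond order of 0.25 for N1-C6 at the transition state and a bond order of 0.43 for C6-C4. On the shares of change: N1-C6 stands at 24% of its change in bond order, and C6-C4 stands at 56% of its change in bond order. Comparing the two: at the transition state, N1-C6 is less advanced than C6-C4. The calculation also gives a bond order of 1.15 for C2-C4 at the transition state and a bond order of 1.81 for N1-C2. As a mean, on average the two forming and breaking bonds stand at 40% of their change in bond order. The charges come next, with a charge of 0.20 e on C6, a charge of -0.28 e on C4 and a charge of -0.40 e on N1.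

Now I need energies. A word on convention: energies are given in electronic energy at B3LYP-D3/TZVP in the gas phase, unless something else is named, and a barrier is counted from the reactant as the data set optimised it on its own. The energies are the RGD1 data set's own, at B3LYP-D3/TZVP; the set assigned the saddle point to this reaction with a trained classifier and reports no path followed from it at a DFT level; bond orders and charges are ours, at B3LYP-D3(BJ)/def2-SVP on the data set's geometries. For the climb the calculation gives a barrier of 55.4 kcal/mol in electronic energy at B3LYP-D3/TZVP in the gas phase (above the reactant as the data set optimised it on its own). For the two sides it gives a reaction energy of -31.3 kcal/mol in electronic energy at B3LYP-D3/TZVP in the gas phase (between the molecules of the two sides, each as the data set optimised it on its own). For the back reaction it gives an 86.7 kcal/mol reverse barrier in electronic energy at B3LYP-D3/TZVP in the gas phase (above the product as the data set optimised it on its own).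

I go guess by guess. On the breaking bond: the blind forecast of 2.15 Å for C6-C4 at the transition state came out 0.04 Å too short, which counts as a hit. On the forming bond: the forecast of 2.45 Å for N1-C6 came out 0.23 Å too long. On the position of the saddle point: the blind forecast that the transition state would be central does not hold: this is an early transition state. On the height: the blind forecast of 27.0 kcal/mol for the barrier in electronic energy at B3LYP-D3/TZVP in the gas phase (above the reactant as the data set optimised it on its own) came out 28.4 kcal/mol too low.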